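An acetyl group and a para-bromophenyl group flank the reacting atoms in `C[C:3](=O)[O:9]/[CH:7]=[CH:1]\[CH:8]=[N:4]\c1ccc(Br)cc1>>C[C:3](=O)[N:4](c1ccc(Br)cc1)/[CH:8]=[CH:1]\[CH:7]=[O:9]`. The step drawn here, read from left to right, is a 1,5-shift of an acyl group from oxygen to nitrogen. In the reactant, the acetyl carbon C3 carries a methyl group, a carbonyl oxygen and a bond to O9, and this end of the molecule is an enol ester. O9 is bonded in turn to C7, a carbon bearing one hydrogen. C7 is joined by a double bond to C1, which also bears one hydrogen, and C1 is joined by a single bond to C8. As drawn, O9 and C8 stand cis across the C1-C7 double bond. C8 bears one hydrogen and is joined by a double bond to N4, and this end of the molecule is an imine. N4 carries the para-bromophenyl group, drawn trans to C1 across the N4-C8 double bond. O9 and N4 are the two ends of a chain of five atoms: O9, C7, C1, C8, N4.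

One bond forms and one breaks: N4-C3 forms and O9-C3 breaks. Four bonds change their order: C8-C1 rises to a double bond, C7-O9 rises to a double bond, N4-C8 drops to a single bond and C1-C7 drops to a single bond. The methyl group, the carbonyl oxygen on C3 and the para-bromophenyl group keep their bonds as drawn.

New in the product `C[C:3](=O)[N:4](/[CH:8]=[CH:1]\[CH:7]=[O:9])c1ccc(Br)cc1` are an amide and an aldehyde. N4 now bears the acetyl group, the para-bromophenyl group and C8, and C7 bears one hydrogen and a double bond to O9. N4 and C7 stand cis across the new C8-C1 double bond.

Both barriers count from the reactant at its lowest located minimum, at B3LYP-D3(BJ)/def2-SVP, with geometries and harmonic frequencies of that level, as an ideal gas at 298.15 K and 1 atm; in this class one molecule passes through the saddle point. From electronic to Gibbs free energy a barrier adds three changes: zero-point energy, thermal enthalpy, and entropy times minus the temperature. In electronic energy 13.3 kcal/mol, in free energy 15.5 kcal/mol: this reaction's correction comes to +2.2 kcal/mol. The entropy term alone comes to +3.2 kcal/mol: a single molecule keeps its translation and nearly all its rotation on the way to the saddle point. Over 96 counted reactions of the class: a median of +2.0 kcal/mol, +1.2 kcal/mol to +2.5 kcal/mol for four in five; here it lies inside that range. What to try on a further reaction of the class: add 2.0 kcal/mol, allow a margin of 0.8 kcal/mol; at least four cases in five stayed inside that. This reaction's own sum, 15.3 kcal/mol, misses the computed 15.5 kcal/mol by 0.2 kcal/mol: inside the margin.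

How often such an estimate holds was counted on some computed cases of the class; for further cases it may hold less often.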